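`C[O:3][C@:1]1(C)[N:7]=[N:6]1`

The bonds at stake are C1-N7 and C1-N6 in `C[O:3][C@:1]1(C)[N:7]=[N:6]1>>C[O:3][C:1]C.[N:7]#[N:6]`; both have to break, and no new bond is drawn between separate atoms. N7-N6 is drawn double on the left and triple on the right. The reactant carries a three-membered ring, and the methoxy group and the methyl group both stand on the carbon of that ring. As drawn, from left to right, this step is a loss of dinitrogen from a diazirine to a carbene.

What has to be known before anyone quotes "the barrier" for this step? Which kind of energy is meant, and which level of theory? How far apart do the answers lie?

A number needs its terms stated first: unless something else is named, an energy here is an electronic energy at ωB97M-V/def2-TZVP on geometries from B3LYP-D3(BJ)/def2-SVP in the gas phase, and a barrier is counted from the reactant at its lowest located minimum. For the one saddle point of this step, the calculation yields a barrier of 29.5 kcal/mol in electronic energy above the reactant at its lowest located minimum at ωB97M-V/def2-TZVP//B3LYP-D3(BJ)/def2-SVP in the gas phase.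

A sceptic asks next what the vibrations do to that figure. With zero-point energy included, the step has a barrier of 27.7 kcal/mol in electronic energy with zero-point energy above the reactant at its lowest located minimum at ωB97M-V/def2-TZVP//B3LYP-D3(BJ)/def2-SVP in the gas phase. Enthalpy is the following kind to check, and it brings a barrier of 27.7 kcal/mol in enthalpy above the reactant at its lowest located minimum at ωB97M-V/def2-TZVP//B3LYP-D3(BJ)/def2-SVP in the gas phase. The free energy is a further question, and here the step shows a barrier of 28.1 kcal/mol in free energy (harmonic, 1 atm) above the reactant at its lowest located minimum at ωB97M-V/def2-TZVP//B3LYP-D3(BJ)/def2-SVP in the gas phase. The low modes are a separate choice, and their treatment brings a barrier of 27.8 kcal/mol in free energy (low modes after Grimme, 1 atm) above the reactant at its lowest located minimum at ωB97M-V/def2-TZVP//B3LYP-D3(BJ)/def2-SVP in the gas phase.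

One choice remains open. The standard state of a free energy for dissolved species is the fixed concentration at which each species is counted. On that footing the step has a barrier of 28.1 kcal/mol in free energy (harmonic, 1 M) above the reactant at its lowest located minimum at ωB97M-V/def2-TZVP//B3LYP-D3(BJ)/def2-SVP in the gas phase. The low-mode treatment on the same footing brings a barrier of 27.8 kcal/mol in free energy (low modes after Grimme, 1 M) above the reactant at its lowest located minimum at ωB97M-V/def2-TZVP//B3LYP-D3(BJ)/def2-SVP in the gas phase.

Does the same ladder look alike at the level that supplied the geometries? For the first rung, going from electronic energy to electronic energy with zero-point energy at B3LYP-D3(BJ)/def2-SVP in the gas phase lowers the barrier, counted from the reactant at its lowest located minimum, by 1.8 kcal/mol. For the enthalpy, going from electronic energy to enthalpy at B3LYP-D3(BJ)/def2-SVP in the gas phase lowers the barrier, counted from the reactant at its lowest located minimum, by 1.8 kcal/mol. For the harmonic free energy, going from electronic energy to free energy (harmonic, 1 atm) at B3LYP-D3(BJ)/def2-SVP in the gas phase lowers the barrier, counted from the reactant at its lowest located minimum, by 1.4 kcal/mol. For the low-mode variant, going from electronic energy to free energy (low modes after Grimme, 1 atm) at B3LYP-D3(BJ)/def2-SVP in the gas phase lowers the barrier, counted from the reactant at its lowest located minimum, by 1.7 kcal/mol.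

How high is the barrier when the same structures meet other levels? Side by side, keeping the structures of the saddle point and of the minima on both sides as B3LYP-D3(BJ)/def2-SVP gave them, the barrier in electronic energy above the reactant at its lowest located minimum in the gas phase is 27.5 kcal/mol at B3LYP-D3(BJ)/def2-SVP, 23.8 kcal/mol at B3LYP-D3(BJ)/def2-TZVP, 29.8 kcal/mol at PBE0-D3(BJ)/def2-TZVP, 30.2 kcal/mol at ωB97X-D/def2-TZVP and 29.5 kcal/mol at ωB97M-V/def2-TZVP. Each shift deserves its own check, sign included. Taken singly, going from B3LYP-D3(BJ)/def2-SVP to B3LYP-D3(BJ)/def2-TZVP//B3LYP-D3(BJ)/def2-SVP, in electronic energy in the gas phase, lowers the barrier, counted from the reactant at its lowest located minimum, by 3.7 kcal/mol. Next, going from B3LYP-D3(BJ)/def2-SVP to PBE0-D3(BJ)/def2-TZVP//B3LYP-D3(BJ)/def2-SVP, in electronic energy in the gas phase, raises the barrier, counted from the reactant at its lowest located minimum, by 2.3 kcal/mol. Finally, going from B3LYP-D3(BJ)/def2-SVP to ωB97X-D/def2-TZVP//B3LYP-D3(BJ)/def2-SVP, in electronic energy in the gas phase, raises the barrier, counted from the reactant at its lowest located minimum, by 2.7 kcal/mol.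

Where does the step lead? The path ends on a reaction energy in electronic energy between the minima at the two ends of the path at B3LYP-D3(BJ)/def2-SVP in the gas phase that comes to 2.4 kcal/mol. It also ends on a reaction energy in electronic energy between the minima at the two ends of the path at ωB97M-V/def2-TZVP//B3LYP-D3(BJ)/def2-SVP in the gas phase that comes to -3.1 kcal/mol.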